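In `C[C:7](N)=[O:3].O=[CH:1][NH2:6]>>C[CH:7](N)[OH:3].O=[C:1]=[NH:6]` the bonds to be made are C7-H1 and O3-H6, and those to be broken are C1-H1 and N6-H6. What changes in this step is this: a carbon-hydrogen bond forms, a hydrogen-oxygen bond forms, a carbon-hydrogen bond breaks, a hydrogen-nitrogen bond breaks, a carbon-nitrogen single bond becomes a double bond and a carbon-oxygen double bond becomes a single bond; the class of this step holds steps that start from two molecules, taken from a public data set and computed anew, that share one pattern of such changes with it. The sorting looks at the changing bonds and at which of them share an atom, at nothing beyond in the molecules; the members hold up to 9 non-hydrogen atoms.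

One reactant is acetamide, in which C7 bears a methyl group and an amino group and is doubly bonded to O3. The other is formamide, in which C1 bears H1 and is doubly bonded to an oxygen atom that carries no label, while its third bond runs to N6, an amino nitrogen with two hydrogens, H6 among them. Formamide supplies both hydrogens that change place, and acetamide receives them: H1 leaves C1 for C7, and H6 leaves N6 for O3. N6-C1 rises to a double bond, and C7-O3 drops to a single bond. At the saddle point the reacting atoms C7, O3, H6, N6, C1 and H1 form a ring of six atoms. New in the products are an amino alcohol, whose C7 now bears the former H1 and whose O3 is a hydroxyl oxygen carrying the former H6, and isocyanic acid, whose C1 holds two double bonds, one to N6 and one to the oxygen, and whose N6 bears a single hydrogen.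

The geometries come from B3LYP-D3(BJ)/def2-SVP; the barriers, electronic energies in the gas phase, count from the separated molecules. From M06-2X/def2-TZVP to ωB97M-V/def2-TZVP this step's barrier goes from 47.1 kcal/mol to 49.0 kcal/mol: by +1.9 kcal/mol. The 47 steps of its class computed alike show +1.3 kcal/mol in the median for that change, eight of ten between +0.7 kcal/mol and +2.2 kcal/mol: this step lies inside that span. For a next step of this class computed alike: add the class's median to the barrier at M06-2X/def2-TZVP and allow for 0.9 kcal/mol: in eight of ten or more of these steps the sum lay that near the barrier at ωB97M-V/def2-TZVP. This step's own barriers, 47.1 kcal/mol at M06-2X/def2-TZVP and 49.0 kcal/mol at ωB97M-V/def2-TZVP, differ by 1.9 kcal/mol; the class's median added gives a sum of 48.4 kcal/mol, 0.6 kcal/mol away: within the allowance. This step belongs to the 47 steps counted.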